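`Cl[C:1]1=[CH:2][CH:5]=[CH:3]CC1.N#C[C:7]#[CH:6]`

Which groups stand at the reacting atoms? On one partner a chlorine sits on C1, an end of the chain C1, C2, C5, C3 with its two double bonds, and C3 at the other end bears hydrogen. On the other partner the cyano group sits on C7, and C6 bears hydrogen. As drawn, the two partners meet in `Cl[C:1]1=[CH:2][CH:5]=[CH:3]CC1.N#C[C:7]#[CH:6]>>N#C[C:7]1=[CH:6][C@:1]2(Cl)CC[C@H:3]1[CH:5]=[CH:2]2`.

As drawn, from left to right, this step is a Diels-Alder reaction with an alkyne as the dienophile.

Which bonds change? The new bonds are C1-C6 and C3-C7. C2-C5 rises to a double bond, C1-C2 and C5-C3 drop to single bonds, and the triple bond C6-C7 becomes a double bond. At the saddle point the reacting atoms form a ring of six atoms.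

What should the structures alone promise? The forecaster reasoned that the ring would hold the diene in its reactive shape, with no penalty to pay. It thought that an alkyne would cost slightly more than an alkene, but that the cyano group would narrow the frontier orbital gap substantially. The forecaster reasoned that the two new sigma bonds would make the step strongly exothermic. It expected the bicyclic frame to cost little, and it thought that conjugation of the new alkene with the cyano group would make up for the lost diene conjugation. An alkyne should also release somewhat more than an alkene.

How high is the climb? What follows is electronic energy at ωB97M-V/def2-TZVP on geometries from B3LYP-D3(BJ)/def2-SVP in the gas phase, with each barrier counted from the separated molecules, wherever nothing else is named. The calculation arrives at a barrier of 18.8 kcal/mol at ωB97M-V/def2-TZVP//B3LYP-D3(BJ)/def2-SVP in the gas phase, in electronic energy, above the separated molecules. Concerning the climb, the blind forecast of 18.0 kcal/mol for the barrier in electronic energy above the separated molecules at ωB97M-V/def2-TZVP//B3LYP-D3(BJ)/def2-SVP in the gas phase came out 0.8 kcal/mol too low, which counts as a hit.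

What does each kind of energy make of this saddle point? Zero-point energy is the vibrational energy that a molecule keeps even at absolute zero. With that term the climb comes to a barrier of 19.7 kcal/mol at ωB97M-V/def2-TZVP//B3LYP-D3(BJ)/def2-SVP in the gas phase, in electronic energy with zero-point energy, above the separated molecules. Enthalpy gives a barrier of 19.1 kcal/mol at ωB97M-V/def2-TZVP//B3LYP-D3(BJ)/def2-SVP in the gas phase, in enthalpy, above the separated molecules. Free energy brings a barrier of 31.2 kcal/mol at ωB97M-V/def2-TZVP//B3LYP-D3(BJ)/def2-SVP in the gas phase, in free energy (harmonic, 1 atm), above the separated molecules. The Grimme treatment of low modes gives a barrier of 31.5 kcal/mol at ωB97M-V/def2-TZVP//B3LYP-D3(BJ)/def2-SVP in the gas phase, in free energy (low modes after Grimme, 1 atm), above the separated molecules. A change of standard state gives a barrier of 29.3 kcal/mol at ωB97M-V/def2-TZVP//B3LYP-D3(BJ)/def2-SVP in the gas phase, in free energy (harmonic, 1 M), above the separated molecules. With both changes the figure is a barrier of 29.6 kcal/mol at ωB97M-V/def2-TZVP//B3LYP-D3(BJ)/def2-SVP in the gas phase, in free energy (low modes after Grimme, 1 M), above the separated molecules.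

What do other levels give on the same structures? Keeping the structures of the saddle point and of the minima on both sides as B3LYP-D3(BJ)/def2-SVP gave them, the barrier in electronic energy above the separated molecules in the gas phase is 12.8 kcal/mol at B3LYP-D3(BJ)/def2-SVP, 16.9 kcal/mol at M06-2X/6-311+G(d,p), 18.7 kcal/mol at M06-2X/def2-TZVP, 18.0 kcal/mol at ωB97X-D/def2-SVP and 18.8 kcal/mol at ωB97M-V/def2-TZVP. Taken singly, set against B3LYP-D3(BJ)/def2-SVP, M06-2X/6-311+G(d,p)//B3LYP-D3(BJ)/def2-SVP raises the barrier, counted from the separated molecules, by 4.1 kcal/mol; both barriers are in electronic energy in the gas phase. Likewise, set against B3LYP-D3(BJ)/def2-SVP, M06-2X/def2-TZVP//B3LYP-D3(BJ)/def2-SVP raises the barrier, counted from the separated molecules, by 5.9 kcal/mol; both barriers are in electronic energy in the gas phase. In the same way, set against B3LYP-D3(BJ)/def2-SVP, ωB97X-D/def2-SVP//B3LYP-D3(BJ)/def2-SVP raises the barrier, counted from the separated molecules, by 5.2 kcal/mol; both barriers are in electronic energy in the gas phase.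

What does a surrounding continuum do? Here, at B3LYP-D3(BJ)/def2-SVP, in electronic energy, a conductor-like polarizable continuum model of acetonitrile in place of the gas phase moves the barrier, counted from the separated molecules, by 0.1 kcal/mol: the two values count as about the same. Next, at B3LYP-D3(BJ)/def2-SVP, in electronic energy, the SMD (solvation model based on density) continuum model of acetonitrile in place of the gas phase moves the barrier, counted from the separated molecules, by 0.2 kcal/mol: the two values count as about the same. Then, at B3LYP-D3(BJ)/def2-SVP, in electronic energy, a conductor-like polarizable continuum model of toluene in place of the gas phase moves the barrier, counted from the separated molecules, by 0.1 kcal/mol: the two values count as about the same. Finally, at B3LYP-D3(BJ)/def2-SVP, in electronic energy, the SMD (solvation model based on density) continuum model of toluene in place of the gas phase moves the barrier, counted from the separated molecules, by 0.6 kcal/mol: the two values count as about the same.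

Where does the step lead? The path closes with a reaction energy of -50.7 kcal/mol at ωB97M-V/def2-TZVP//B3LYP-D3(BJ)/def2-SVP in the gas phase, in electronic energy, between the minima at the two ends of the path. The same path also carries a reaction energy of -46.3 kcal/mol at B3LYP-D3(BJ)/def2-SVP in the gas phase, in electronic energy, between the minima at the two ends of the path. The relaxed partners have a reaction energy of -54.4 kcal/mol at ωB97M-V/def2-TZVP//B3LYP-D3(BJ)/def2-SVP in the gas phase, in electronic energy, between the separate, relaxed molecules of the two sides. The blind forecast of -42.0 kcal/mol for the reaction energy in electronic energy between the separate, relaxed molecules of the two sides at ωB97M-V/def2-TZVP//B3LYP-D3(BJ)/def2-SVP in the gas phase came out 12.4 kcal/mol too high.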